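Let us draw the partners on the board and look at what sits around the reacting atoms. The azide is the same in every member, `COC[N:9]=[N+:7]=[N-:5]`, with a methoxymethyl group on N9, then N7 in the middle and N5 at the open end. The alkene we draw for the methoxymethyl member is `COC[C:8](C)=[CH2:4]`. C4 is a bare methylene end with two hydrogens and no group at all. C8 carries a methyl group, present in all four members, and the one group that varies. The whole change for this member, as drawn, is `COC[N:9]=[N+:7]=[N-:5].COC[C:8](C)=[CH2:4]>>COC[N:9]1[N:7]=[N:5][CH2:4][C@@:8]1(C)COC`.

Two bonds form, N9-C8 and N5-C4. C8-C4 drops to a single bond, and N9-N7 drops to a single bond. The drawn product `COC[N:9]1[N:7]=[N:5][CH2:4][C@@:8]1(C)COC` has a ring of five atoms: N9, N7, N5, C4 and C8. In that ring C8 bears the methyl group and the varied group, and it is bonded to N9, which bears the methoxymethyl group of the azide. The transition state of each member has its reacting atoms arranged in a ring of five as well.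

Now for the other three alkenes. The acetamido member has `[CH2:4]=[C:8](C)NC(C)=O`, where a nitrogen joins C8 directly, and that nitrogen carries a hydrogen and an acetyl carbonyl. The ethoxy member has `[CH2:4]=[C:8](C)OCC`, where an oxygen joins C8 directly, with an ethyl group on its other side. The cyclopropyl member has `[CH2:4]=[C:8](C)C1CC1`, where a carbon of a three-membered ring joins C8. In the methoxymethyl member the atom on C8 is a carbon as well, a methylene, and the oxygen stands one bond beyond it. So we can sort the four by the atom bound to C8: nitrogen for acetamido, oxygen for ethoxy, and carbon for cyclopropyl and methoxymethyl. C4, the carbon that bonds to N5, keeps its two hydrogens throughout, so every difference we have drawn sits at the carbon that bonds to N9.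

What would one say from these drawings alone? The forecaster reasoned that C8 would carry positive charge at the transition state. The forecaster argued that a group able to donate electron density would stabilise that charge, and it expected that a stronger donor would give a lower barrier. The forecaster judged that the ethoxy group would be the strongest donor, with an oxygen lone pair conjugated with the double bond, and it expected that this member would have the lowest barrier. The forecaster thought that the acetamido group would come second, because its nitrogen lone pair would be shared with the carbonyl. The forecaster reasoned that the cyclopropyl group would donate only through its bent ring bonds, and it expected that this member would come third. The forecaster argued that the oxygen of the methoxymethyl group would be unable to conjugate from one carbon away, and it expected that this member would have the highest barrier.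

Now we turn to the calculation. The level is ωB97M-V/def2-TZVP//B3LYP-D3(BJ)/def2-SVP in the gas phase, the energies are given in electronic energy and a barrier is counted from the complex of the two partners, unless something else is named. The blind forecast that the barriers would rise in the order the ethoxy member, the acetamido member, the cyclopropyl member and the methoxymethyl member stays open: the calculation does not settle it: in rising order of the barrier in electronic energy above the complex of the two partners at ωB97M-V/def2-TZVP//B3LYP-D3(BJ)/def2-SVP in the gas phase: the acetamido member, 24.8 kcal/mol, and the methoxymethyl member, 24.9 kcal/mol, and the cyclopropyl member, 25.1 kcal/mol, and the ethoxy member, 25.8 kcal/mol, about the same. Across the series we have a range of 1.0 kcal/mol between the lowest and the highest value of the barrier in electronic energy above the complex of the two partners at ωB97M-V/def2-TZVP//B3LYP-D3(BJ)/def2-SVP in the gas phase in the series. Beside that stands a range of 1.3 kcal/mol between the lowest and the highest value of the barrier in electronic energy above the complex of the two partners at B3LYP-D3(BJ)/def2-SVP in the gas phase in the series.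

Which other quantity changes from member to member? We take one at a time, and the reaction energy goes on the board now. In rising order of the reaction energy in electronic energy between the minima at the two ends of the path at ωB97M-V/def2-TZVP//B3LYP-D3(BJ)/def2-SVP in the gas phase: the acetamido member, -26.9 kcal/mol; the cyclopropyl member, -24.2 kcal/mol, and the methoxymethyl member, -23.9 kcal/mol, about the same; the ethoxy member, -22.0 kcal/mol.

Next we want the two new bonds side by side at each saddle point, and after them the charges. One note on what our numbers mean: charges are IAO charges and bond orders are Wiberg bond orders in the IAO basis, at B3LYP-D3(BJ)/def2-SVP. The board carries 2.18 Å for N9-C8 and 2.10 Å for N5-C4 at the transition state of the methoxymethyl member, and beside it 2.27 Å for N9-C8 and 2.06 Å for N5-C4 at the transition state of the acetamido member. We write down 2.30 Å for N9-C8 and 2.01 Å for N5-C4 at the transition state of the ethoxy member, and then 2.21 Å for N9-C8 and 2.08 Å for N5-C4 at the transition state of the cyclopropyl member. The transition state is early in all four members. The ethoxy member gets a line of its own. At the transition state of the ethoxy member, N5-C4 is further along than N9-C8.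

Then come the charges, one atom at a time, and we begin at the methylene end. In rising order of the charge on C4 at the transition state: the ethoxy member, -0.34 e; the acetamido member, -0.31 e, and the cyclopropyl member, -0.30 e, and the methoxymethyl member, -0.30 e, about the same. What about the substituted nitrogen of the azide? We note -0.25 e on N9 at the transition state of the methoxymethyl member, along with -0.28 e on N9 at the transition state of the acetamido member. The remaining two members carry -0.29 e on N9 at the transition state of the ethoxy member and -0.26 e on N9 at the transition state of the cyclopropyl member. Now we cross to the carbon that bears the varied group. Here we find 0.06 e on C8 at the transition state of the methoxymethyl member, along with 0.16 e on C8 at the transition state of the acetamido member. The board closes with 0.27 e on C8 at the transition state of the ethoxy member and 0.08 e on C8 at the transition state of the cyclopropyl member.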